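`CC[c:9]1o[cH:7][cH:3][cH:5]1.FC(F)[CH:4]=[O:1]`

The ring in which the bonds change has six atoms: C9, C5, C3 and C7 of the furan, and C4 and O1 of the aldehyde. The reaction, as drawn for the ethyl member, is `CC[c:9]1o[cH:7][cH:3][cH:5]1.FC(F)[CH:4]=[O:1]>>CC[C@:9]12O[C@H:7]([CH:3]=[CH:5]1)[O:1][C@@H:4]2C(F)F`. Two bonds form, C9-C4 and C7-O1, and they tie the two ends of the diene to the two ends of the carbonyl group. Other bonds of the ring change as drawn. C4-O1 drops to a single bond. C9-C5 and C3-C7 each drop to a single bond, and C5-C3 rises to a double bond. The ring oxygen forms no new bond: it stays joined to C9 and to C7, and in the product it spans these two atoms as a bridge. Each of the atoms C9, C7 and C4 has four neighbours in the product.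

What differs from member to member? The partner is the same aldehyde throughout, `O=CC(F)F`, and the one place that varies is the group on C9. The ethyl member starts from `CCc1ccco1`, the acetamido member from `CC(=O)Nc1ccco1`, the methylthio member from `CSc1ccco1` and the methoxy member from `COc1ccco1`.

Where does that group stand relative to the reacting atoms? It is bonded directly to one of them. C9 is the carbon that takes the new bond to C4, and C4 carries the difluoromethyl group, which places the varied group and the difluoromethyl group on neighbouring carbons in each product. C7, the other end of the diene, carries a hydrogen in all four members. The two new bonds are also of different kinds as drawn: C9-C4 joins carbon to carbon, C7-O1 joins carbon to oxygen. The varied group stands at the carbon-carbon bond.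

How do the members group as drawn? The atom that joins the group to C9 sorts them. The methylthio and methoxy members go side by side: each ties a methyl group to C9 through a single atom that bears no hydrogen, sulfur in the one and oxygen in the other. The acetamido member ties on through a nitrogen that carries a hydrogen and a carbonyl group. The ethyl member is the one joined through carbon.

How high is the climb to the transition state in these four, and do members that look alike as drawn stand side by side? Here the level is ωB97M-V/def2-TZVP//B3LYP-D3(BJ)/def2-SVP in the gas phase, energies are told in electronic energy and a barrier is measured from the separated molecules, save where something else is named. In rising order of the barrier in electronic energy above the separated molecules at ωB97M-V/def2-TZVP//B3LYP-D3(BJ)/def2-SVP in the gas phase: the acetamido member, 16.3 kcal/mol, and the ethyl member, 16.4 kcal/mol, about the same; the methoxy member, 17.9 kcal/mol, and the methylthio member, 18.4 kcal/mol, about the same. The four values span a range of 2.1 kcal/mol between the lowest and the highest value of the barrier in electronic energy above the separated molecules at ωB97M-V/def2-TZVP//B3LYP-D3(BJ)/def2-SVP in the gas phase in the series.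

Which other quantity changes from member to member along with these barriers? The reaction energy comes next, and it belongs to the products, each of which holds both new bonds and the oxygen bridge. The product `CC[C@]12C=C[C@H](O[C@@H]1C(F)F)O2` stands at a reaction energy for the ethyl member of -5.6 kcal/mol in electronic energy between the separate, relaxed molecules of the two sides at ωB97M-V/def2-TZVP//B3LYP-D3(BJ)/def2-SVP in the gas phase. For `CC(=O)N[C@]12C=C[C@H](O[C@@H]1C(F)F)O2` the calculation has a reaction energy for the acetamido member of -5.3 kcal/mol in electronic energy between the separate, relaxed molecules of the two sides at ωB97M-V/def2-TZVP//B3LYP-D3(BJ)/def2-SVP in the gas phase. Then comes `CS[C@]12C=C[C@H](O[C@@H]1C(F)F)O2`, with a reaction energy for the methylthio member of -3.8 kcal/mol in electronic energy between the separate, relaxed molecules of the two sides at ωB97M-V/def2-TZVP//B3LYP-D3(BJ)/def2-SVP in the gas phase. And `CO[C@]12C=C[C@H](O[C@@H]1C(F)F)O2` comes out with a reaction energy for the methoxy member of -6.5 kcal/mol in electronic energy between the separate, relaxed molecules of the two sides at ωB97M-V/def2-TZVP//B3LYP-D3(BJ)/def2-SVP in the gas phase. Does the reaction energy go along with the barrier here? Among the four members, in two of the three pairs that differ in both, the lower barrier in electronic energy above the separated molecules at ωB97M-V/def2-TZVP//B3LYP-D3(BJ)/def2-SVP in the gas phase goes with the lower reaction energy between the separate, relaxed molecules of the two sides, in the other one with the higher: the two do not go one way together; in one further pair the barrier differs though the reaction energy does not.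

The next quantity concerns the two new bonds themselves. By bond order is meant the Wiberg bond order in the IAO basis, at B3LYP-D3(BJ)/def2-SVP. Where on the way from the separated molecules to the product does the saddle point stand? The transition state is central in all four members.

Which of the two new bonds has come further in the ethyl member? C9-C4 is further along than C7-O1 at the transition state of the ethyl member. C9-C4 stands at 62% of its change in bond order at the transition state of the ethyl member, and C7-O1 stands at 40% of its change in bond order.

And in the acetamido member, with nitrogen on C9? Then, at the transition state of the acetamido member, C9-C4 is further along than C7-O1. C9-C4 stands at 63% of its change in bond order at the transition state of the acetamido member, and C7-O1 stands at 39% of its change in bond order.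

What of the methylthio member, with sulfur on C9? C9-C4 stands at 61% of its change in bond order at the transition state of the methylthio member, and C7-O1 stands at 42% of its change in bond order.

And the methoxy member, with oxygen in that place? C9-C4 is further along than C7-O1 at the transition state of the methoxy member. C9-C4 stands at 58% of its change in bond order at the transition state of the methoxy member, and C7-O1 stands at 40% of its change in bond order.

Does the mean of the two bonds tell the members apart? On average the two forming bonds stand at 51% of their change in bond order at the transition state of the ethyl member, and on average the two forming bonds stand at 51% of their change in bond order at the transition state of the acetamido member. On average the two forming bonds stand at 52% of their change in bond order at the transition state of the methylthio member, and on average the two forming bonds stand at 49% of their change in bond order at the transition state of the methoxy member.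

One question remains: how evenly do the two bonds change in each member? The four saddle points show a synchronicity of 0.79 at the transition state of the ethyl member and a synchronicity of 0.77 at the transition state of the acetamido member. Beside them stand a synchronicity of 0.82 at the transition state of the methylthio member and a synchronicity of 0.81 at the transition state of the methoxy member.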